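`F/[CH:4]=[CH:1]/[CH2:7][Si:5](F)(F)F>>F[C@H:4]([CH:1]=[CH2:7])[Si:5](F)(F)F`

`C/[CH:4]=[CH:1]/[CH2:7][Si:5](F)(F)F>>C[C@H:4]([CH:1]=[CH2:7])[Si:5](F)(F)F`

Read from left to right, both reactions drawn here are of one class: each is a 1,3-silyl shift of an allylsilane.

The fluoro member and the methyl member keep the same silicon group and the same three-carbon chain. In each reactant, Si5 carries three fluorine atoms and is bonded to the methylene carbon C7; C7 is bonded to C1, and C1 is double-bonded to C4. In both reactions, Si5-C4 forms and Si5-C7 breaks in the same step. C1-C4 drops to a single bond, and C7-C1 rises to a double bond. The one group that is changed sits on C4, an atom that gains a bond to silicon: a fluorine atom in the fluoro member, a methyl group in the methyl member. Each product has a vinyl group made up of C1 and C7. Its C4 carries that vinyl group, the silicon group, the changed group and one hydrogen, and is drawn as a stereocentre.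

The barriers are given in electronic energy, all of them at B3LYP-D3(BJ)/def2-SVP; at 1.0 kcal/mol or less a gap counts as too close to call; the energies in both media rest on the geometries optimised in the gas phase; the zero of both barriers is the reactant at its lowest located minimum. In the gas phase the barrier is 53.6 kcal/mol for the fluoro member and 47.1 kcal/mol for the methyl member; the methyl member's is the lower by 6.5 kcal/mol. In a conductor-like polarizable continuum model of toluene one finds a barrier of 52.5 kcal/mol for the fluoro member and of 46.0 kcal/mol for the methyl member, a gap of 6.5 kcal/mol with the methyl member as the lower. The change from the gas phase to the conductor-like model of toluene moves the fluoro member's barrier by -1.1 kcal/mol and the methyl member's by -1.1 kcal/mol: taken as the methyl member's barrier less the fluoro member's, the gap is -6.5 kcal/mol before the change and after, the same to the tenth. Across 245 counted pairs of 186 reactions in this class, by size, the median move is 0.6 kcal/mol for a barrier and 0.2 kcal/mol for a gap, and eight gaps of ten move by 0.5 kcal/mol or less; the order that is called in the gas phase, in 158 pairs, stands in the conductor-like model of toluene in 154, is turned round in none and is too close to call in 4; this pair is one of those counted. When a further pair of the class is taken up, the gap in the conductor-like model of toluene is usually found within 0.5 kcal/mol of the gap in the gas phase; a single barrier is another matter: its median move, 0.6 kcal/mol, is at least twice the gap's, 0.2 kcal/mol; none of these numbers says how accurate the continuum model is. This pair's own move of the gap, 0.0 kcal/mol, lies within the 0.5 kcal/mol that covers eight cases of ten; the methyl member has the lower barrier in the gas phase and in the conductor-like model of toluene alike: the order holds.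

How often such an estimate holds was counted on some computed cases of the class; for further cases it may hold less often.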